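We start with what sits where, so let us put the step on the board: `CC(=O)[CH:2]=[N+:1]=[N-:6].COC(=O)O[CH:5]=[C:4](C)C>>COC(=O)O[C@@H:5]1[C@H:2](C(C)=O)[N:1]=[N:6][C:4]1(C)C`. C2 carries an acetyl group and one hydrogen, and it is joined to N1, with N6 at the end of the chain. On the alkene, C5 bears one hydrogen and the oxygen of the carbonate group, while C4 bears two methyl groups. As drawn, C2-C5 forms and N6-C4 forms, and these two new bonds close a ring of five atoms: C2, N1, N6, C4 and C5. C2-N1 drops to a single bond, and C5-C4 drops to a single bond.

As drawn, from left to right, this step is a 1,3-dipolar cycloaddition of a diazo compound to an alkene.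

What should we make of this from the structures alone? The forecaster expected the main interaction to be donation from the dipole to the alkene. The forecaster reasoned that the acetyl group on C2 would weaken that donation and raise the barrier. It reasoned that the carbonate oxygen on C5 would partly compensate. It expected a further cost in the transition state from N6 attacking the carbon with two methyl groups. The forecaster judged that this penalty should sit on top of the basic cost of closing the ring. The forecaster reasoned that trading two pi bonds for two sigma bonds should put the product downhill. It expected the new quaternary carbon and the lost conjugation between the ketone and C2 to temper that gain.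

So how high is the barrier? Before any energy goes on the board, the level is ωB97M-V/def2-TZVP//B3LYP-D3(BJ)/def2-SVP in the gas phase, the energies are given in electronic energy and a barrier is counted from the separated molecules, unless something else is named. For this saddle point the calculation finds a 20.5 kcal/mol barrier above the separated molecules, in electronic energy at ωB97M-V/def2-TZVP//B3LYP-D3(BJ)/def2-SVP in the gas phase. The blind forecast of 21.0 kcal/mol for the barrier in electronic energy above the separated molecules at ωB97M-V/def2-TZVP//B3LYP-D3(BJ)/def2-SVP in the gas phase came out 0.5 kcal/mol too high, which counts as a hit.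

Now we walk through the kinds of energy. Zero-point energy comes first, and we write a 21.7 kcal/mol barrier above the separated molecules, in electronic energy with zero-point energy at ωB97M-V/def2-TZVP//B3LYP-D3(BJ)/def2-SVP in the gas phase. The next entry is a 21.0 kcal/mol barrier above the separated molecules, in enthalpy at ωB97M-V/def2-TZVP//B3LYP-D3(BJ)/def2-SVP in the gas phase.

The next quantity is the gap between the transition state and the starting molecules at a chosen temperature and standard state, and it is the quantity that a rate constant depends on.

Our first value of this kind is a 35.6 kcal/mol barrier above the separated molecules, in free energy (harmonic, 1 atm) at ωB97M-V/def2-TZVP//B3LYP-D3(BJ)/def2-SVP in the gas phase. Treating the low modes by the other recipe, we get a 36.1 kcal/mol barrier above the separated molecules, in free energy (low modes after Grimme, 1 atm) at ωB97M-V/def2-TZVP//B3LYP-D3(BJ)/def2-SVP in the gas phase. Moving to the other standard state, we write a 33.7 kcal/mol barrier above the separated molecules, in free energy (harmonic, 1 M) at ωB97M-V/def2-TZVP//B3LYP-D3(BJ)/def2-SVP in the gas phase, and the low-mode version is a 34.2 kcal/mol barrier above the separated molecules, in free energy (low modes after Grimme, 1 M) at ωB97M-V/def2-TZVP//B3LYP-D3(BJ)/def2-SVP in the gas phase.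

Next we turn to the methods: level after level on the same structures (the saddle point and the minima on both sides, from B3LYP-D3(BJ)/def2-SVP), the barrier in electronic energy above the separated molecules in the gas phase reads 15.5 kcal/mol at B3LYP-D3(BJ)/def2-SVP, 19.1 kcal/mol at M06-2X/6-311+G(d,p), 17.7 kcal/mol at M06-2X/6-31G(d), 21.0 kcal/mol at ωB97X-D/6-311+G(d,p) and 20.5 kcal/mol at ωB97M-V/def2-TZVP. Taking them one at a time, going from B3LYP-D3(BJ)/def2-SVP to M06-2X/6-31G(d)//B3LYP-D3(BJ)/def2-SVP, in electronic energy in the gas phase, raises the barrier, counted from the separated molecules, by 2.2 kcal/mol. Likewise, going from B3LYP-D3(BJ)/def2-SVP to M06-2X/6-311+G(d,p)//B3LYP-D3(BJ)/def2-SVP, in electronic energy in the gas phase, raises the barrier, counted from the separated molecules, by 3.6 kcal/mol. And going from B3LYP-D3(BJ)/def2-SVP to ωB97X-D/6-311+G(d,p)//B3LYP-D3(BJ)/def2-SVP, in electronic energy in the gas phase, raises the barrier, counted from the separated molecules, by 5.5 kcal/mol.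

What remains is where the step leads: the five-membered ring of `COC(=O)O[C@@H]1[C@H](C(C)=O)N=NC1(C)C`.

We note a reaction energy of -25.4 kcal/mol between the minima at the two ends of the path, in electronic energy at ωB97M-V/def2-TZVP//B3LYP-D3(BJ)/def2-SVP in the gas phase. We also quote a reaction energy of -14.9 kcal/mol between the minima at the two ends of the path, in electronic energy at B3LYP-D3(BJ)/def2-SVP in the gas phase. We write a reaction energy of -33.4 kcal/mol between the separate, relaxed molecules of the two sides, in electronic energy at ωB97M-V/def2-TZVP//B3LYP-D3(BJ)/def2-SVP in the gas phase. The blind forecast of -28.0 kcal/mol for the reaction energy in electronic energy between the separate, relaxed molecules of the two sides at ωB97M-V/def2-TZVP//B3LYP-D3(BJ)/def2-SVP in the gas phase came out 5.4 kcal/mol too high.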